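`CC(C)/[CH:5]=[S+:6]/[O-:9].CN(C)C(=O)[CH:2]=[CH2:3]>>CC(C)[C@@H:5]1[S:6][O:9][CH2:3][C@H:2]1C(=O)N(C)C`

`CC(C)/[CH:5]=[S+:6]/[O-:9].c1csc([CH:2]=[CH2:3])c1>>CC(C)[C@H:5]1[S:6][O:9][CH2:3][C@@H:2]1c1cccs1`

The two reactions drawn here belong to one class: read from left to right, each is a 1,3-dipolar cycloaddition of a sulfine (a thiocarbonyl oxide) to an alkene.

One thing differs between the two drawings: the group on C2 of the alkene, which gives the dimethylcarbamoyl member and the 2-thienyl member their names. The dimethylcarbamoyl group is an amide, with two methyl groups on nitrogen, and its carbonyl carbon is bonded to C2. The 2-thienyl group is a five-membered thiophene ring, bonded to C2 through the ring carbon next to its sulfur. C2 gains a bond in the reaction. The changed group therefore sits directly on a reacting atom. The other alkene carbon, C3, is a bare methylene end. Both members share one partner, a sulfine with an isopropyl group on C5, a double bond from C5 to the positively charged S6, and a negatively charged O9 on S6. Two bonds form: C5-C2 and O9-C3. C5-S6 drops to a single bond, C2-C3 drops to a single bond, and no bond breaks outright. Each product is a saturated five-membered ring running C5, S6, O9, C3, C2, with the isopropyl group on C5 and the changed group on C2.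

No lower barrier is named where the two lie within 1.0 kcal/mol; each structure is the one optimised in the gas phase, and the solvent model is laid on it by a single point; the numbers compared are electronic energies at B3LYP-D3(BJ)/def2-SVP; a barrier means, for both members, the height above the separated molecules. The members are compared by their exo transition states, and the endo ones are left out.

In the gas phase one finds a barrier of 5.6 kcal/mol for the dimethylcarbamoyl member and of 8.3 kcal/mol for the 2-thienyl member: the two lie 2.7 kcal/mol apart, and the dimethylcarbamoyl member has the lower barrier.

For the dimethylcarbamoyl member the barrier in a conductor-like polarizable continuum model of acetonitrile is 9.4 kcal/mol, for the 2-thienyl member it is 11.2 kcal/mol; the dimethylcarbamoyl member's is the lower by 1.8 kcal/mol.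

With the change of medium the dimethylcarbamoyl member's barrier moves by +3.8 kcal/mol and the 2-thienyl member's by +2.9 kcal/mol; with its sign, as the 2-thienyl member's barrier less the dimethylcarbamoyl member's, the gap reads +2.7 kcal/mol and then +1.8 kcal/mol: a move of 0.9 kcal/mol.

Among 436 counted pairs that 356 reactions of the class form, by size, the median move is 2.2 kcal/mol for a barrier and 0.7 kcal/mol for a gap, and eight gaps of ten move by 1.1 kcal/mol or less; among the 297 pairs with a called gap in the gas phase the order is the same in the conductor-like model of acetonitrile for 252, the other way round for none and too close to call for 45; this pair is one of those counted.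

Should a further pair of this class come up, the gap in the conductor-like model of acetonitrile is usually found within 1.1 kcal/mol of the gap in the gas phase; the barriers themselves move at least twice as far: 2.2 kcal/mol in the median against 0.7 kcal/mol; none of these numbers says how accurate the continuum model is.

With 0.9 kcal/mol, the move of this pair's gap lies within the 1.1 kcal/mol that eight of ten keep; the order of the two holds, with the dimethylcarbamoyl member the lower in the gas phase as in the conductor-like model of acetonitrile.

How often such an estimate holds was counted on some computed cases of the class; for further cases it may hold less often.

Oxidised sulfur needs a larger basis than def2-SVP. With the geometries unchanged, a better level, ωB97M-V/def2-TZVP, gives gas-phase barriers of 17.8 kcal/mol for the dimethylcarbamoyl member and 20.2 kcal/mol for the 2-thienyl member.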